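`CC/[N:2]=[CH:3]/[C:6](C(F)(F)F)=[N+:8]=[N-:4]`

N2 carries an ethyl group and stands in a double bond to C3, and C3 carries one hydrogen. C3 is joined to C6, which bears the trifluoromethyl group. C6 is also the carbon of the diazo unit, with N8 in the middle and N4 at its end; the formal positive charge sits on N8 and the formal negative charge on N4. The step as drawn is `CC/[N:2]=[CH:3]/[C:6](C(F)(F)F)=[N+:8]=[N-:4]>>CC[n:2]1[cH:3][c:6](C(F)(F)F)[n:8][n:4]1`. As drawn, from left to right, this step is a ring closure of an alpha-diazoimine to a 1,2,3-triazole. N2-N4 is the new bond: it forms between the two ends of the chain N2, C3, C6, N8, N4. The product has a five-membered ring of these atoms, with the ethyl group on N2 and the trifluoromethyl group on C6, and its drawing shows no formal charges.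

The saddle point of this closure and the minima on both sides were optimised at B3LYP-D3(BJ)/def2-SVP; the energies at B3LYP/6-31G(d) and ωB97M-V/def2-TZVP are single points on those geometries. How high is the barrier to the closure, and how far does that number differ from level to level? The level is B3LYP-D3(BJ)/def2-SVP in the gas phase, the energies are given in electronic energy and a barrier is counted from the reactant at its lowest located minimum, unless something else is named. For the first of the two single points, from B3LYP-D3(BJ)/def2-SVP to B3LYP/6-31G(d)//B3LYP-D3(BJ)/def2-SVP the barrier, counted from the reactant at its lowest located minimum, moves by 0.4 kcal/mol: the two values count as about the same; both barriers are in electronic energy in the gas phase. For the second, with another functional and another basis set, from B3LYP-D3(BJ)/def2-SVP to ωB97M-V/def2-TZVP//B3LYP-D3(BJ)/def2-SVP the barrier, counted from the reactant at its lowest located minimum, rises by 2.3 kcal/mol; both barriers are in electronic energy in the gas phase. The barriers themselves come next, for the closure of the ring at N2-N4: level after level on the same structures (the saddle point and the minima on both sides, from B3LYP-D3(BJ)/def2-SVP), the barrier in electronic energy above the reactant at its lowest located minimum in the gas phase reads 6.1 kcal/mol at B3LYP-D3(BJ)/def2-SVP, 6.5 kcal/mol at B3LYP/6-31G(d) and 8.4 kcal/mol at ωB97M-V/def2-TZVP.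

Now the energy of the whole closure, from the open chain to the triazole. The geometry's own level assigns it a reaction energy of -24.4 kcal/mol at B3LYP-D3(BJ)/def2-SVP in the gas phase, in electronic energy, between the reactant and the product, each at its lowest located minimum. The first single point gives a reaction energy of -24.0 kcal/mol at B3LYP/6-31G(d)//B3LYP-D3(BJ)/def2-SVP in the gas phase, in electronic energy, between the reactant and the product, each at its lowest located minimum. The second single point gives a reaction energy of -28.1 kcal/mol at ωB97M-V/def2-TZVP//B3LYP-D3(BJ)/def2-SVP in the gas phase, in electronic energy, between the reactant and the product, each at its lowest located minimum.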